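A student asks: in `N#C[C:7]1(C#N)[CH2:6][N:5]1c1ccc(-c2ccncc2)cc1>>N#C[C-:7](C#N)[N+:5](c1ccc(-c2ccncc2)cc1)=[CH2:6]`, which bonds change, and what does each reacting atom carry on either side of the arrow?

The bonds to name are C7-C6, which breaks, and N5-C6, which rises to a double bond; no bond is made between atoms that were apart. As drawn, from left to right, this step is a ring opening of an aziridine to an azomethine ylide.

Let us take the reactant slowly. It is a single neutral molecule with one small ring of three atoms, N5, C6 and C7, each bonded to the other two. N5 is the ring nitrogen. Outside the ring it carries one substituent, a benzene ring, and that benzene ring holds a pyridine ring at its para position, joined through the pyridine carbon para to the pyridine nitrogen. C6 is a methylene carbon: its two positions outside the ring are taken by hydrogens. C7 is a quaternary ring carbon, and each of its two positions outside the ring carries a cyano group. The pyridine nitrogen and the cyano groups keep their bonds as drawn on both sides of the arrow.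

In the product the ring is open: C6, N5 and C7 form a chain with N5 in the middle. New in it are the double bond between N5 and C6 and a pair of formal charges: N5 now bears a positive charge and C7 a negative one. The product is neutral overall, and it is an isomer of the reactant.

Barriers from the reactant at its lowest located minimum, in electronic energy, in the gas phase, on geometries optimised at B3LYP-D3(BJ)/def2-SVP. From B3LYP-D3(BJ)/def2-SVP to B3LYP-D3(BJ)/def2-TZVP this step's barrier goes from 24.6 kcal/mol to 25.1 kcal/mol: by +0.5 kcal/mol. Its class, 57 steps computed alike, has a median of +0.6 kcal/mol for that change, with eight of ten from 0.0 kcal/mol to +0.6 kcal/mol: this step lies inside that span. What to allow for on a next step of this class computed alike: 0.6 kcal/mol around the barrier at B3LYP-D3(BJ)/def2-SVP with the class's median added, as in eight of ten or more of these steps. For this step too the sum came within the allowance: 25.2 kcal/mol, 0.1 kcal/mol from its barrier at B3LYP-D3(BJ)/def2-TZVP. With the geometries unchanged, a better level, ωB97M-V/def2-TZVP, gives this step a barrier of 32.7 kcal/mol.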